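The pair, as drawn: `O=[S@@:9]1[CH2:2][CH:1]=[CH:5][C@@H:6](C2CC2)[O:4]1>>O=[S:9]=[O:4].C1CC1/[CH:6]=[CH:5]/[CH:1]=[CH2:2]` and `O=[N+]([O-])c1cccc([C@H:6]2[CH:5]=[CH:1][CH2:2][S@:9](=O)[O:4]2)c1>>O=[N+]([O-])c1cccc(/[CH:6]=[CH:5]/[CH:1]=[CH2:2])c1.O=[S:9]=[O:4]`.

The two reactions shown share their class: either one, taken from left to right as drawn, is a retro-hetero-Diels-Alder loss of sulfur dioxide from a sultine to a diene.

The single change between the two structures is the group on C6: a cyclopropyl ring in the cyclopropyl member, a 3-nitrophenyl ring in the 3-nitrophenyl member. Left-hand side of each: one molecule, with a six-membered ring made up of S9, C2, C1, C5, C6 and O4, a second oxygen doubly bonded to S9 outside the ring, and a double bond between C1 and C5. Right-hand side of each: two molecules, sulfur dioxide and an open-chain diene. Sulfur dioxide holds S9, O4 and that second oxygen; the diene holds C2, C1, C5 and C6 in a row. The bond changes are the same for both members. Two ring bonds are gone on the right: C2-S9 breaks and C6-O4 breaks. C2-C1 rises to a double bond, C5-C6 rises to a double bond, O4-S9 rises to a double bond, and C1-C5 drops to a single bond.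

Now the group's place. C6 is itself an atom whose bonds change, and the group is attached directly to it on both sides. On the left, C6 carries the group, O4 and C5; on the right, C6 ends the diene, carrying the group and double-bonded to C5. In the cyclopropyl member, a carbon of the three-membered ring is the atom bonded to C6. In the 3-nitrophenyl member, a carbon of the benzene ring is bonded to C6, and the nitro group stands meta to that carbon, further off.

Reaction energies are ranked with their signs, the more negative being the lower, and not ranked at 1.0 kcal/mol or less apart; the reaction energies compared are electronic ones, from the single level B3LYP-D3(BJ)/def2-SVP; a reaction energy is, for both members, the difference between the separate, relaxed molecules of the two sides, left-hand side subtracted from right-hand side; the four numbers rest on the structures optimised in the gas phase.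

The reaction energies in the gas phase are 13.4 kcal/mol (the cyclopropyl member) and 9.3 kcal/mol (the 3-nitrophenyl member); the 3-nitrophenyl member's reaction energy is the lower of the two, by 4.1 kcal/mol.

Taken in a conductor-like polarizable continuum model of toluene, the reaction energy is 13.7 kcal/mol in the cyclopropyl member's case and 9.6 kcal/mol in the 3-nitrophenyl member's: the 3-nitrophenyl member is lower in reaction energy by 4.1 kcal/mol.

On paper, the 3-nitrophenyl member's reaction forwards and the cyclopropyl member's backwards add up to an exchange, whose energy is the 3-nitrophenyl member's reaction energy less the cyclopropyl member's.

Putting the conductor-like model of toluene in place of the gas phase shifts the cyclopropyl member's reaction energy by +0.3 kcal/mol and the 3-nitrophenyl member's by +0.3 kcal/mol: the difference stays at -4.1 kcal/mol, the same to the tenth.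

For 240 pairs from 221 reactions of the class, the median shift of a reaction energy is 0.3 kcal/mol in size, the median change of a difference 0.2 kcal/mol; eight in ten differences change by 0.4 kcal/mol or less; 132 pairs can be ranked in the gas phase, and in the conductor-like model of toluene the ranking is unchanged in 125, reversed in none and lost, as too close, in 7; this pair was itself counted.

For one more pair from the class, estimate the difference in the conductor-like model of toluene by the one in the gas phase; eight times out of ten the two lie within 0.4 kcal/mol; in 125 of the 132 ranked pairs the lower member stays the same; for a single reaction energy the median shift is 0.3 kcal/mol, above the difference's 0.2 kcal/mol yet under two times that; the accuracy of the continuum model is not what these counts test.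

In this pair the difference is the same to the tenth at both settings, within the rule's 0.4 kcal/mol; and the 3-nitrophenyl member keeps the lower reaction energy from the gas phase to the conductor-like model of toluene.

How often such an estimate holds was counted on some computed cases of the class; for further cases it may hold less often.

A basis as small as def2-SVP describes oxidised sulfur poorly. With the geometries unchanged, a better level, ωB97M-V/def2-TZVP, gives gas-phase reaction energies of +9.3 kcal/mol for the cyclopropyl member and +6.1 kcal/mol for the 3-nitrophenyl member.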